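The ring of six atoms in which the bonds change at the saddle point can be traced in the reaction as drawn: `F/[CH:5]=[CH:9]/[O:6][CH2:3][C:2]#[CH:1]>>F[C@@H:5]([CH:1]=[C:2]=[CH2:3])[CH:9]=[O:6]`. As drawn, from left to right, this step is a propargyl Claisen-type [3,3]-sigmatropic rearrangement to an allene.

Which atoms make up that ring? Walk along the reactant from its fluorine end and you meet C5, C9, O6, C3, C2 and C1. In the reactant these six form a chain, with C5 and C1 as its two ends, and at the saddle point the ring closes between those two atoms.

So what is the reactant? It is an open-chain ether, and O6 is the link between its two carbon arms. On one side O6 is bonded to C9, and C9 is double-bonded to C5. On the other side O6 is bonded to C3, a methylene carbon. C3 is bonded to C2, and C2 is triple-bonded to C1.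

And the product? You have an open chain again, this time with an aldehyde and an allene in one molecule. O6 is now the carbonyl oxygen on C9. C1, C2 and C3 make up the allene, with C3 as its methylene end.

Now go round the six bonds one by one. The new bond C5-C1 forms, and O6-C3 breaks. Those are the two bonds made and lost outright. The other four change their order as drawn. C9-O6 rises to a double bond, and so does C3-C2. C5-C9 drops to a single bond. C2-C1, a triple bond in the reactant, drops to a double bond.

What does this step carry at its reacting atoms? C5 bears the fluorine and one hydrogen. C9 bears one hydrogen, C3 bears two, and C1 bears one. C2 and O6 bear none. The fluorine is the one substituent other than hydrogen on any of the six atoms.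

Look at C5 once more in the product. You find it bonded to the fluorine, a hydrogen, the aldehyde carbon C9 and the allene carbon C1. Those are four different groups, and the product is drawn as a single mirror form.

How far a bond has come means the share that it has made of its change in Wiberg bond order between the path's two ends; energies are electronic, at B3LYP-D3(BJ)/def2-SVP, in the gas phase, counted from the minimum at the reactant end of the path. 23.8 kcal/mol is the barrier, -25.8 kcal/mol the reaction energy. The saddle point has C5-C1 at 2.18 Å (bond order 0.32) and O6-C3 at 1.78 Å (bond order 0.54). On the mean the two forming and breaking bonds have come 38% of their way at the saddle point; the 120 steps of its class computed alike show a median of 38%, eight of ten between 32% and 41%: this step lies inside that span. These steps split at their median reaction energy, -24.9 kcal/mol: the more downhill half has its saddle points at a median of 37%, the other half at 40%: in this class the bonds have come less far at the saddle points of the more downhill steps; this step is of the more downhill half. From class to class: of the 87 classes computed alike, the third whose median reaction energies are the most downhill (-107.9 kcal/mol to -31.5 kcal/mol) has its classes' saddle points at a median of 27%, the middle third 39%, the third at the uphill end (-9.5 kcal/mol to +39.7 kcal/mol) 51%; this step's class, at -24.9 kcal/mol, is of the middle third; for related steps textbooks know this direction, the more downhill the earlier the saddle point, as the Hammond postulate.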